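`O=C(c1ccc([C:9]#[N+:1][S-:7])cc1)C(F)(F)F.Cl[C:8]#[CH:6]`

Two new bonds have to be made, and I have four atoms to watch: C9 and S7 in one molecule, C6 and C8 in the other. One partner is `O=C(c1ccc([C:9]#[N+:1][S-:7])cc1)C(F)(F)F`. Its aryl ring holds a trifluoroacetyl group opposite the chain C9, N1, S7, with a positive charge drawn on N1 and a negative charge on S7. The other partner is `Cl[C:8]#[CH:6]`. C8 carries the chlorine, C6 carries the hydrogen, and a triple bond joins them.

I see two ways to join these molecules. On one, C9-C6 forms and S7-C8 forms. The whole step is `O=C(c1ccc([C:9]#[N+:1][S-:7])cc1)C(F)(F)F.Cl[C:8]#[CH:6]>>O=C(c1ccc(-[c:9]2[n:1][s:7][c:8](Cl)[cH:6]2)cc1)C(F)(F)F`. It places the chlorine-bearing carbon on sulfur, and I call it the substituted carbon at sulfur path. On the other, C9-C8 forms and S7-C6 forms, giving `O=C(c1ccc(-[c:9]2[n:1][s:7][cH:6][c:8]2Cl)cc1)C(F)(F)F`. It places the chlorine-bearing carbon on C9, and I call it the substituted carbon at carbon path.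

Each drawn product holds a five-membered ring with sulfur and nitrogen side by side. C9-N1 and C6-C8 are triple bonds as drawn, and each ends up as a ring bond on either path. No bond breaks outright. The aryl ring and its trifluoroacetyl group ride along on both paths.

What do I need to find out? How far has each new bond come at each transition state? Are the two new bonds of a path matched? How high is each barrier? Does anything set the two paths apart?

I take the substituted carbon at sulfur path now, and I need a measure for the bonds. By bond order is meant the Wiberg bond order in the IAO basis, at B3LYP-D3(BJ)/def2-SVP. C9-C6 has made 18% of its change in bond order at the transition state of the substituted carbon at sulfur path. Beside it, S7-C8 has made 17% of its change in bond order. Are these two matched? C9-C6 and S7-C8 are about equally far along at the transition state of the substituted carbon at sulfur path.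

Now I go to the substituted carbon at carbon path and ask the same things. C9-C8 has made 18% of its change in bond order at the transition state of the substituted carbon at carbon path. Beside it, S7-C6 has made 21% of its change in bond order. Are these two matched? S7-C6 and C9-C8 are about equally far along at the transition state of the substituted carbon at carbon path.

Next come the heights. Both paths start from the same two molecules. I fix the convention before I compare them: barriers are counted from the separated molecules; unless something else is named they are given in electronic energy, in the gas phase, at ωB97M-V/def2-TZVP//B3LYP-D3(BJ)/def2-SVP. For the two transition states, the barrier in electronic energy above the separated molecules at ωB97M-V/def2-TZVP//B3LYP-D3(BJ)/def2-SVP in the gas phase on the substituted carbon at sulfur path, 12.1 kcal/mol, and that on the substituted carbon at carbon path, 11.9 kcal/mol, are about the same. How wide is the gap? The barrier in electronic energy above the separated molecules at ωB97M-V/def2-TZVP//B3LYP-D3(BJ)/def2-SVP in the gas phase of the substituted carbon at carbon path and that of the substituted carbon at sulfur path lie 0.2 kcal/mol apart, which counts as about the same. Does that separate the two? The substituted carbon at carbon path and the substituted carbon at sulfur path lie too close to name a winner.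

I turn to the structures of the two transition states. How do their forming bonds compare? The two paths are about the same in the mean share of their change in bond order that the two forming bonds have made and the synchronicity, all at the transition state. Where do they stand along the way? The transition state is early in both paths.

Now I go on to the two products. The reaction energy in electronic energy between the separate, relaxed molecules of the two sides at ωB97M-V/def2-TZVP//B3LYP-D3(BJ)/def2-SVP in the gas phase on the substituted carbon at sulfur path, -92.6 kcal/mol, and that on the substituted carbon at carbon path, -92.5 kcal/mol, are about the same.

I take one more look at the two barriers. The barrier in electronic energy above the separated molecules at B3LYP-D3(BJ)/def2-SVP in the gas phase on the substituted carbon at sulfur path, 8.5 kcal/mol, and that on the substituted carbon at carbon path, 8.6 kcal/mol, are about the same.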